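Question: follow `C[N+:8](=[CH2:2])[N-:3]C(=O)c1ccccc1.FC(F)[C:4]#[CH:1]>>C[N:8]1[CH2:2][CH:1]=[C:4](C(F)F)[N:3]1C(=O)c1ccccc1` along its path, from the reactant end to the product end, and state the barrier, the place of the transition state and the order in which the bonds change.

Answer: two bonds have to be made, C2-C1 and N3-C4, and no pair of bonded atoms comes apart in the drawing. C2-N8, a double bond in `C=[N+](C)[N-]C(=O)c1ccccc1`, drops to a single bond. C1-C4, the triple bond of `C#CC(F)F`, is a double bond in `CN1CC=C(C(F)F)N1C(=O)c1ccccc1`.

In the left-hand partner, N8 carries the positive formal charge, a methyl group and the methylene carbon C2, and it is joined to N3, which carries the negative formal charge and the benzoyl group. In the alkyne, C1 is the terminal carbon with its hydrogen, and C4 carries the difluoromethyl group. The drawn product pairs C2 with C1 and N3 with C4, which puts the difluoromethyl group on the carbon next to the benzoyl-bearing nitrogen N3. The product contains a five-membered ring. Going round it, one meets N8, C2, C1, C4 and N3.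

As drawn, from left to right, this step is a 1,3-dipolar cycloaddition of an azomethine imine to an alkyne.

Now the path itself. Unless the sentence names something else, read every energy as electronic energy at B3LYP-D3(BJ)/def2-SVP in the gas phase and every barrier as measured from the complex of the two partners. Charges are IAO charges and bond orders are Wiberg bond orders in the IAO basis.

The atoms to watch are C2 and C1, and N3 and C4. 25% of the way along the stretch of the path in which the bonds change, the electronic energy at B3LYP-D3(BJ)/def2-SVP in the gas phase lies 8.9 kcal/mol above the complex of the two partners; C2-C1 measures 2.30 Å (bond order 0.23), N3-C4 measures 2.44 Å (0.16).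

Where does the transition state lie? The transition state comes at 32% of the stretch of the path in which the bonds change. How high is the climb to it? The calculation gives a 9.4 kcal/mol barrier at B3LYP-D3(BJ)/def2-SVP in the gas phase, in electronic energy, above the complex of the two partners, beside a 12.6 kcal/mol barrier at ωB97M-V/def2-TZVP//B3LYP-D3(BJ)/def2-SVP in the gas phase, in electronic energy, above the complex of the two partners. Is the transition state early or late? Early or late is judged here by the bond orders: on average the two forming bonds have come 26% of their way at the transition state (early under 40%, late over 60%), which makes it early; the place on the way, in per cent of the stretch, is a second measure.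

Do C2-C1 and N3-C4 change together or one after the other? Along the path C2-C1 changes before N3-C4. The path runs in one stage. C2-C1 is half changed at 42% of the stretch of the path in which the bonds change, and N3-C4 is half changed at 62% of that stretch.

Look again at C2 and C1, and at N3 and C4. 49% of the way along the stretch of the path in which the bonds change, the electronic energy at B3LYP-D3(BJ)/def2-SVP in the gas phase lies 4.5 kcal/mol above the complex of the two partners; C2-C1 measures 1.90 Å (bond order 0.64), N3-C4 measures 2.23 Å (0.39). At 49% of that stretch the path is not yet at its end: the energy there lies 60.1 kcal/mol above the minimum at the product end of the path. The step comes with a -55.6 kcal/mol reaction energy at B3LYP-D3(BJ)/def2-SVP in the gas phase, in electronic energy, between the minima at the two ends of the path.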